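Notes to self on one saddle point and its many barriers.

The ring in which the bonds change has six atoms, and they can be read off the labels in `C[C:7]1=[CH:5]CC[CH:8]=[CH:3]1.COC(=O)C[CH:4]=[O:9]>>COC(=O)C[C@H:4]1[C@H:5]2CC[C@H:8]([CH:3]=[C:7]2C)[O:9]1`. As drawn, from left to right, this step is a hetero-Diels-Alder reaction of a diene with a heterodienophile. Four of the ring atoms, C5, C7, C3 and C8, come from the six-membered ring, which carries a methyl group on C7. The other two, C4 and O9, come from the carbonyl end of the second molecule, and C4 keeps its side chain with the ester group. C5-C4 forms, and C8-O9 forms. C4-O9 drops to a single bond, C5-C7 drops to a single bond, C3-C8 drops to a single bond, and C7-C3 rises to a double bond. In the product, three two-atom bridges join C5 and C8: C7 and C3, the two ring methylenes, and C4 and O9. The transition state is exo.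

How high is the climb to that saddle point? How far does the figure move from one kind of energy to the next? And how far from one level to another, on the same geometries?

Here the level is ωB97M-V/def2-TZVP//B3LYP-D3(BJ)/def2-SVP in the gas phase, energies are told in electronic energy and a barrier is measured from the separated molecules, save where something else is named. The calculation gives a barrier that comes to 22.1 kcal/mol in electronic energy above the separated molecules at ωB97M-V/def2-TZVP//B3LYP-D3(BJ)/def2-SVP in the gas phase. With zero-point energy counted, the step has a barrier that comes to 24.2 kcal/mol in electronic energy with zero-point energy above the separated molecules at ωB97M-V/def2-TZVP//B3LYP-D3(BJ)/def2-SVP in the gas phase. Enthalpy brings a barrier that comes to 23.4 kcal/mol in enthalpy above the separated molecules at ωB97M-V/def2-TZVP//B3LYP-D3(BJ)/def2-SVP in the gas phase. For free energy, the step has a barrier that comes to 37.8 kcal/mol in free energy (harmonic, 1 atm) above the separated molecules at ωB97M-V/def2-TZVP//B3LYP-D3(BJ)/def2-SVP in the gas phase.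

The treatment of low modes after Grimme places each vibration's entropy between that of a harmonic oscillator and that of a free rotor, the softer the vibration the closer to the rotor, and it keeps zero-point energy and enthalpy harmonic. With that treatment, the saddle point stands at a barrier that comes to 38.5 kcal/mol in free energy (low modes after Grimme, 1 atm) above the separated molecules at ωB97M-V/def2-TZVP//B3LYP-D3(BJ)/def2-SVP in the gas phase.

Now the standard state. The harmonic treatment has a barrier that comes to 35.9 kcal/mol in free energy (harmonic, 1 M) above the separated molecules at ωB97M-V/def2-TZVP//B3LYP-D3(BJ)/def2-SVP in the gas phase. The treatment after Grimme has a barrier that comes to 36.6 kcal/mol in free energy (low modes after Grimme, 1 M) above the separated molecules at ωB97M-V/def2-TZVP//B3LYP-D3(BJ)/def2-SVP in the gas phase.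

Next, the level, with the geometries held. On the geometries optimised at B3LYP-D3(BJ)/def2-SVP, the saddle point's and those of the minima on both sides, the barrier in electronic energy above the separated molecules in the gas phase comes to 16.2 kcal/mol at B3LYP-D3(BJ)/def2-SVP, 14.7 kcal/mol at PBE0-D3(BJ)/def2-SVP, 24.0 kcal/mol at ωB97X-D/def2-TZVP and 22.1 kcal/mol at ωB97M-V/def2-TZVP. Against the geometry's own level, going from B3LYP-D3(BJ)/def2-SVP to PBE0-D3(BJ)/def2-SVP//B3LYP-D3(BJ)/def2-SVP, in electronic energy in the gas phase, lowers the barrier, counted from the separated molecules, by 1.5 kcal/mol. In the same comparison, going from B3LYP-D3(BJ)/def2-SVP to ωB97X-D/def2-TZVP//B3LYP-D3(BJ)/def2-SVP, in electronic energy in the gas phase, raises the barrier, counted from the separated molecules, by 7.8 kcal/mol.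

Where does the step lead? The path shows a reaction energy that comes to -12.9 kcal/mol in electronic energy between the minima at the two ends of the path at B3LYP-D3(BJ)/def2-SVP in the gas phase. It also shows a reaction energy that comes to -16.9 kcal/mol in electronic energy between the minima at the two ends of the path at ωB97M-V/def2-TZVP//B3LYP-D3(BJ)/def2-SVP in the gas phase.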